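`c1ccc(C[C:1]#[C:4][CH2:5][S:9][CH:8]=[CH2:3])cc1`

Let us begin with what stands on the reacting atoms in the molecule on the left. C1 carries the benzyl group and is one end of the triple bond C4-C1. C4 is joined to the methylene carbon C5, and C5 is joined to the sulfur atom S9. S9 carries a vinyl group: C8 is bonded to sulfur, and C3 is the terminal methylene of that group. Here is the step as drawn: `c1ccc(C[C:1]#[C:4][CH2:5][S:9][CH:8]=[CH2:3])cc1>>c1ccc(C[C:1]([CH2:3][CH:8]=[S:9])=[C:4]=[CH2:5])cc1`.

Let us read across the arrow, one bond at a time. C3-C1 forms, joining the vinyl terminus to the carbon that holds the benzyl group. S9-C5 breaks. C8-S9 rises to a double bond, and so does C5-C4. C3-C8 drops to a single bond. C4-C1, drawn triple on the left, is drawn double on the right.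

The step drawn here, read from left to right, is a propargyl Claisen-type [3,3]-sigmatropic rearrangement to an allene.

At the saddle point the reacting atoms form a ring of six atoms: C1, C4, C5, S9, C8 and C3. That saddle point and the minima on both sides were optimised at B3LYP-D3(BJ)/def2-SVP, and every other level on our board is a single point on those geometries. How high is the barrier at the geometry's own level? What does M06-2X/6-311+G(d,p) make of it, and what does ωB97X-D/def2-SVP make of it?

Unless something else is named, an energy here is an electronic energy at B3LYP-D3(BJ)/def2-SVP in the gas phase and a barrier is counted from the reactant at its lowest located minimum.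

We write the shifts on the board ahead of the barriers, one level at a time. Taking the first of the two single-point levels, with B3LYP-D3(BJ)/def2-SVP as the reference, M06-2X/6-311+G(d,p)//B3LYP-D3(BJ)/def2-SVP gives a barrier, counted from the reactant at its lowest located minimum, that is 3.6 kcal/mol higher, in electronic energy in the gas phase. Turning to the second, with B3LYP-D3(BJ)/def2-SVP as the reference, ωB97X-D/def2-SVP//B3LYP-D3(BJ)/def2-SVP gives a barrier, counted from the reactant at its lowest located minimum, that is 5.4 kcal/mol higher, in electronic energy in the gas phase.

Now we fill in the barriers themselves, with the geometry's own level at the head of the row and the other two in the order we just used. Level after level on the same structures (the saddle point and the minima on both sides, from B3LYP-D3(BJ)/def2-SVP), the barrier in electronic energy above the reactant at its lowest located minimum in the gas phase reads 21.1 kcal/mol at B3LYP-D3(BJ)/def2-SVP, 24.7 kcal/mol at M06-2X/6-311+G(d,p) and 26.5 kcal/mol at ωB97X-D/def2-SVP.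

One row is left on the board, for the energy between the two ends of the step. It opens with a reaction energy that comes to -9.1 kcal/mol between the reactant and the product, each at its lowest located minimum, in electronic energy at B3LYP-D3(BJ)/def2-SVP in the gas phase. Next to that entry we write a reaction energy that comes to -6.1 kcal/mol between the reactant and the product, each at its lowest located minimum, in electronic energy at M06-2X/6-311+G(d,p)//B3LYP-D3(BJ)/def2-SVP in the gas phase. The row closes with a reaction energy that comes to -8.8 kcal/mol between the reactant and the product, each at its lowest located minimum, in electronic energy at ωB97X-D/def2-SVP//B3LYP-D3(BJ)/def2-SVP in the gas phase.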